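How high is the barrier for `CO[CH2:7][C@@H:5](C#N)[O:2][C:6](C)=[O:3]>>CO/[CH:7]=[CH:5]\C#N.C[C:6](=[O:2])[OH:3]`, and how much does that number depend on the level of theory?

Start with the bonds that have to be made and broken. H7-O3 forms, H7-C7 breaks and C5-O2 breaks. Look at who these atoms are. C7 carries the methoxy group, and its neighbour C5 carries the cyano group and the ester oxygen O2. O2 links the ester group to C5, and O3 is the doubly bonded oxygen of that group. Now compare the two sides of the arrow. C7-C5 rises to a double bond, O2-C6 rises to a double bond, and C6-O3 drops to a single bond. The step drawn here, read from left to right, is an ester pyrolysis (syn elimination of an acid from a carboxylic or carbonic ester). At the saddle point the reacting atoms form a ring of six atoms: H7, C7, C5, O2, C6 and O3.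

Now to your question about levels. The saddle point and the minima on both sides were optimised at B3LYP-D3(BJ)/def2-SVP in gas phase, and that is the geometry's own level. Every other level here is a single point on those structures. Two questions are open. How high is the barrier at each level? And how far does each value lie from the value at the geometry's own level?

Let me fix the convention: energies are given in electronic energy at B3LYP-D3(BJ)/def2-SVP in the gas phase and a barrier is counted from the reactant at its lowest located minimum, unless something else is named. The calculation gives a barrier of 49.6 kcal/mol at B3LYP-D3(BJ)/def2-SVP in the gas phase, in electronic energy, above the reactant at its lowest located minimum. Removing the dispersion term and keeping the basis set leaves a barrier of 49.9 kcal/mol at B3LYP/def2-SVP//B3LYP-D3(BJ)/def2-SVP in the gas phase, in electronic energy, above the reactant at its lowest located minimum. A change of basis set on that level brings a barrier of 52.4 kcal/mol at B3LYP/6-31G(d)//B3LYP-D3(BJ)/def2-SVP in the gas phase, in electronic energy, above the reactant at its lowest located minimum. The last single point uses another functional on the basis set of the geometry's own level, and it delivers a barrier of 56.2 kcal/mol at ωB97X-D/def2-SVP//B3LYP-D3(BJ)/def2-SVP in the gas phase, in electronic energy, above the reactant at its lowest located minimum.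

Now the reaction energies, in the same order of levels. The geometry's own level has a reaction energy of 8.5 kcal/mol at B3LYP-D3(BJ)/def2-SVP in the gas phase, in electronic energy, between the separate, relaxed molecules of the two sides. Removing the dispersion term leaves a reaction energy of 3.3 kcal/mol at B3LYP/def2-SVP//B3LYP-D3(BJ)/def2-SVP in the gas phase, in electronic energy, between the separate, relaxed molecules of the two sides. The other basis set brings a reaction energy of 6.8 kcal/mol at B3LYP/6-31G(d)//B3LYP-D3(BJ)/def2-SVP in the gas phase, in electronic energy, between the separate, relaxed molecules of the two sides. The other functional delivers a reaction energy of 10.1 kcal/mol at ωB97X-D/def2-SVP//B3LYP-D3(BJ)/def2-SVP in the gas phase, in electronic energy, between the separate, relaxed molecules of the two sides.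

That leaves the second question, and we take the barriers again in the same order. Begin with the dispersion term alone. At B3LYP-D3(BJ)/def2-SVP, in electronic energy, the D3(BJ) dispersion term moves the barrier, counted from the reactant at its lowest located minimum, by 0.3 kcal/mol: the two values count as about the same. Next comes the other basis set. Going from B3LYP-D3(BJ)/def2-SVP to B3LYP/6-31G(d)//B3LYP-D3(BJ)/def2-SVP, in electronic energy in the gas phase, raises the barrier, counted from the reactant at its lowest located minimum, by 2.8 kcal/mol (this shift includes the effect of dropping the dispersion correction). Finally, take the other functional. Going from B3LYP-D3(BJ)/def2-SVP to ωB97X-D/def2-SVP//B3LYP-D3(BJ)/def2-SVP, in electronic energy in the gas phase, raises the barrier, counted from the reactant at its lowest located minimum, by 6.6 kcal/mol.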